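`CC(=O)O/[CH:8]=[CH:6]/[CH:7]=[CH2:1].CO/[CH:9]=[CH:2]/C#N`

Two bonds have to be made, C1-C2 and C8-C9, in `CC(=O)O/[CH:8]=[CH:6]/[CH:7]=[CH2:1].CO/[CH:9]=[CH:2]/C#N>>CO[C@H:9]1[C@H:8](OC(C)=O)[CH:6]=[CH:7][CH2:1][C@@H:2]1C#N`. The step drawn here, read from left to right, is a Diels-Alder reaction. Partner A is `[CH2:1]=[CH:7]/[CH:6]=[CH:8]/OC(C)=O`, which bears C1, C6, C7 and C8, and partner B is `CO/[CH:9]=[CH:2]/C#N`, which bears C2 and C9. Reading the drawing atom by atom, C1-C7 drops to a single bond, C6-C8 drops to a single bond, C2-C9 drops to a single bond, and C7-C6 rises to a double bond. The new ring of the product has six members: C1, C2, C9, C8, C6 and C7.

What sits on the four ends that must join? C1 is a bare methylene end. C8 carries the acetoxy group, C9 carries a methoxy group, and C2 carries the cyano group. Does that difference put one new bond in front of the other, or do both close at one pace? The drawing cannot settle this. The place to look is the transition state, where the reacting atoms form a ring of six atoms, endo with the cyano group as the reference.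

How long are the new bonds at that point? The optimised structure has lengths of 2.22 Å for C1-C2 and 2.18 Å for C8-C9 at the transition state. For scale, the finished bonds show C1-C2 measuring 1.55 Å at the product end of the path and C8-C9 measuring 1.55 Å. Lengths are one gauge, and a careful reader asks for another. Charges are IAO charges and bond orders are Wiberg bond orders in the IAO basis, at B3LYP-D3(BJ)/def2-SVP. On that gauge, the bond order of C1-C2 at the transition state, 0.38, and that of C8-C9, 0.37, are about the same. Counted as progress, C1-C2 has made 39% of its change in bond order at the transition state, and C8-C9 has made 39% of its change in bond order. Is either bond out in front? At the transition state, C8-C9 and C1-C2 are about equally far along. And over the whole path, is there a pause between the changes? Along the path the bonds change in one stage, and along the path C1-C2 and C8-C9 change together. Where does the saddle point lie between reactants and product? The transition state is early.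

Only now does the height deserve a number. Unless something else is named, an energy here is an enthalpy at ωB97M-V/def2-TZVP on geometries from B3LYP-D3(BJ)/def2-SVP in the gas phase and a barrier is counted from the separated molecules. For this step the calculation arrives at a barrier of 26.2 kcal/mol in enthalpy above the separated molecules at ωB97M-V/def2-TZVP//B3LYP-D3(BJ)/def2-SVP in the gas phase. And where does the step end? It closes with a reaction energy of -37.3 kcal/mol in enthalpy between the separate, relaxed molecules of the two sides at ωB97M-V/def2-TZVP//B3LYP-D3(BJ)/def2-SVP in the gas phase.

Two matters remain to be checked. Which pairing of a filled orbital on one partner with an empty orbital on the other has the narrower spacing? The gap from the HOMO of partner B to the LUMO of partner A at B3LYP-D3(BJ)/def2-SVP, 5.9 eV, is larger than the gap from the HOMO of partner A to the LUMO of partner B at B3LYP-D3(BJ)/def2-SVP, 5.3 eV. What does it cost, in electronic energy, to bend each partner into shape? The electronic distortion energy of partner A at B3LYP-D3(BJ)/def2-SVP in the gas phase, 23.5 kcal/mol, is larger than that of partner B, 14.9 kcal/mol. And what comes back once the distorted partners meet? The 23.5 kcal/mol of electronic energy to distort partner A, the 14.9 kcal/mol of electronic energy to distort partner B and the electronic interaction energy of -19.4 kcal/mol between them add up to the barrier of 19.0 kcal/mol in electronic energy above the separated molecules at B3LYP-D3(BJ)/def2-SVP in the gas phase.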